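`C1C[N+:2]([O-:8])=[CH:4]C1.COC(=O)[C:6]#[N:3]`

An ester group sits directly on C6, the carbon triple-bonded to N3, and the negatively charged O8 sits on the positively charged ring nitrogen N2, which is double-bonded to C4, in `C1C[N+:2]([O-:8])=[CH:4]C1.COC(=O)[C:6]#[N:3]>>COC(=O)[C:6]1=[N:3][C@H:4]2CCC[N:2]2[O:8]1`. Partner A is `[O-:8][N+:2]1=[CH:4]CCC1`, which bears N2, C4 and O8, and partner B is `COC(=O)[C:6]#[N:3]`, which bears N3 and C6. As drawn, from left to right, this step is a 1,3-dipolar cycloaddition of a nitrone to a nitrile.

Two bonds form: C4-N3 and O8-C6. The atoms C6, N3, C4, N2 and O8 then make up a new five-membered ring in the product, fused to the old ring at C4 and N2. C4-N2 drops to a single bond, and the triple bond N3-C6 becomes a double bond. How long are the two new bonds at the transition state, and how far has each come?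

The optimised saddle point has lengths of 2.04 Å for C4-N3 and 1.83 Å for O8-C6 at the transition state. The path ends with C4-N3 measuring 1.46 Å at the product end of the path and O8-C6 measuring 1.36 Å. Bond orders are Wiberg bond orders in the IAO basis and charges are IAO charges, at B3LYP-D3(BJ)/def2-SVP. The new bonds stand at a bond order of 0.40 for C4-N3 at the transition state and a bond order of 0.46 for O8-C6. The other three bonds of the ring of five reacting atoms show a bond order of 1.35 for C4-N2, a bond order of 2.39 for N3-C6 and a bond order of 1.13 for O8-N2. C4-N3 has made 39% of its change in bond order, and O8-C6 has made 43% of its change in bond order. O8-C6 and C4-N3 are about equally far along at the transition state, and this is a central transition state. Along the path the bonds change in one stage.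

Which partner gives up electrons on the way there? Partner A has given up 0.16 e of charge at the transition state, and partner B has taken up 0.16 e of charge at the transition state. The frontier orbitals offer a matching comparison: the gap from the HOMO of partner A to the LUMO of partner B at B3LYP-D3(BJ)/def2-SVP, 3.7 eV, is smaller than the gap from the HOMO of partner B to the LUMO of partner A at B3LYP-D3(BJ)/def2-SVP, 8.5 eV.

How high is the barrier? What follows is electronic energy at ωB97M-V/def2-TZVP on geometries from B3LYP-D3(BJ)/def2-SVP in the gas phase wherever nothing else is named, with each barrier counted from the complex of the two partners. The calculation gives a 16.2 kcal/mol barrier in electronic energy above the complex of the two partners at ωB97M-V/def2-TZVP//B3LYP-D3(BJ)/def2-SVP in the gas phase. What does it cost to bend each partner into shape? The electronic distortion energy of partner A at B3LYP-D3(BJ)/def2-SVP in the gas phase, 21.0 kcal/mol, is larger than that of partner B, 9.0 kcal/mol. Where does the step end? The path closes with a reaction energy of -20.0 kcal/mol in electronic energy between the minima at the two ends of the path at ωB97M-V/def2-TZVP//B3LYP-D3(BJ)/def2-SVP in the gas phase.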